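Let us look first at what sits on the reacting atoms in `CO[C:1]1=[CH:3][C@@H:9](C2CC2)[C:6]1=O>>CO[C:1](/[CH:3]=[CH:9]/C1CC1)=[C:6]=O`. C1 carries a methoxy group, C3 carries one hydrogen, C9 carries a hydrogen and a cyclopropyl group, and C6 carries the carbonyl oxygen. The molecule on the left holds a four-membered ring. Now we follow the bonds. C6-C9 breaks, C6-C1 rises to a double bond, C3-C9 rises to a double bond, and C1-C3 drops to a single bond. On the right, C6 stands between C1 and the oxygen as the centre of a ketene, and the cyclopropyl group hangs on the new C3-C9 double bond.

The step drawn here, read from left to right, is an electrocyclic ring opening of a cyclobutenone to a vinylketene.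

From the structures one would expect two effects to pull against each other. Opening the ring should pay, while the new ketene should cost. The forecaster argued that losing a sigma bond to a cumulated pi bond should be expensive too. The forecaster reasoned that the lone pair of the methoxy group could donate into the cumulene. The forecaster expected the cyclopropyl group to conjugate with the new alkene. Neither effect was thought to be large, and the open form should still lie above the ring. For the climb, the forecaster reasoned that the two groups on C9 should pay a small penalty as they rotate. It reasoned that the methoxy group on C1 should speed the opening only weakly.

We need a convention for the numbers: unless something else is named, an energy here is an electronic energy at ωB97M-V/def2-TZVP on geometries from B3LYP-D3(BJ)/def2-SVP in the gas phase, and a barrier is counted from the reactant at its lowest located minimum. So how high is the saddle point? The calculation gives a barrier of 32.1 kcal/mol in electronic energy above the reactant at its lowest located minimum at ωB97M-V/def2-TZVP//B3LYP-D3(BJ)/def2-SVP in the gas phase. The blind forecast of 28.0 kcal/mol for the barrier in electronic energy above the reactant at its lowest located minimum at ωB97M-V/def2-TZVP//B3LYP-D3(BJ)/def2-SVP in the gas phase came out 4.1 kcal/mol too low.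

We now walk through the kinds of energy, one line on the board for each. With zero-point energy switched on, we have a barrier of 30.1 kcal/mol in electronic energy with zero-point energy above the reactant at its lowest located minimum at ωB97M-V/def2-TZVP//B3LYP-D3(BJ)/def2-SVP in the gas phase. Moving to enthalpy, the board carries a barrier of 30.3 kcal/mol in enthalpy above the reactant at its lowest located minimum at ωB97M-V/def2-TZVP//B3LYP-D3(BJ)/def2-SVP in the gas phase.

The free energy of activation is the difference in Gibbs free energy between the saddle point and the reactant, the quantity that enters a rate expression. Our first line of this kind is a barrier of 29.9 kcal/mol in free energy (harmonic, 1 atm) above the reactant at its lowest located minimum at ωB97M-V/def2-TZVP//B3LYP-D3(BJ)/def2-SVP in the gas phase. Our next line is a barrier of 29.9 kcal/mol in free energy (low modes after Grimme, 1 atm) above the reactant at its lowest located minimum at ωB97M-V/def2-TZVP//B3LYP-D3(BJ)/def2-SVP in the gas phase. Changing the standard state, we write a barrier of 29.9 kcal/mol in free energy (harmonic, 1 M) above the reactant at its lowest located minimum at ωB97M-V/def2-TZVP//B3LYP-D3(BJ)/def2-SVP in the gas phase, and with both changes, a barrier of 29.9 kcal/mol in free energy (low modes after Grimme, 1 M) above the reactant at its lowest located minimum at ωB97M-V/def2-TZVP//B3LYP-D3(BJ)/def2-SVP in the gas phase.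

That leaves the far end of the step, the open chain on the right of the board.

We note a reaction energy of 10.4 kcal/mol in electronic energy between the minima at the two ends of the path at B3LYP-D3(BJ)/def2-SVP in the gas phase. We record a reaction energy of 13.1 kcal/mol in electronic energy between the minima at the two ends of the path at ωB97M-V/def2-TZVP//B3LYP-D3(BJ)/def2-SVP in the gas phase. We find a reaction energy of 11.5 kcal/mol in electronic energy between the separate, relaxed molecules of the two sides at ωB97M-V/def2-TZVP//B3LYP-D3(BJ)/def2-SVP in the gas phase. The blind forecast of 3.0 kcal/mol for the reaction energy in electronic energy between the separate, relaxed molecules of the two sides at ωB97M-V/def2-TZVP//B3LYP-D3(BJ)/def2-SVP in the gas phase came out 8.5 kcal/mol too low.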